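As drawn in `CC(=O)[C:3]#[N+:4][O-:6].C[Si](C)(C)[C:5]#[CH:8]>>CC(=O)[c:3]1[n:4][o:6][c:5]([Si](C)(C)C)[cH:8]1`, an acetyl group sits on C3, a trimethylsilyl group sits on C5, and a single hydrogen sits on C8, while N4 and O6 carry no substituent. In the molecule that holds C3, the carbonyl carbon of the acetyl group stands directly on C3. C3 is triple-bonded to N4, which carries a formal positive charge, and N4 is singly bonded to O6, which carries a formal negative charge. The other molecule is trimethylsilylacetylene: C5 and C8 are joined by a triple bond, and the silicon atom, with its three methyl groups, stands directly on C5. Two bonds form and none breaks: C3-C8 forms and O6-C5 forms, and the two molecules close into one ring of five atoms. Within that ring, C3-N4 drops to a double bond and C8-C5 drops to a double bond. The new ring has C3 bearing the acetyl group, C5 bearing the trimethylsilyl group and C8 bearing its hydrogen, and neither N4 nor O6 carries a formal charge any more.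

We have computed 42 reactions of this reaction's class ourselves and counted them into a card (the numbers of one class's reactions, counted together); as drawn, each of them is a 1,3-dipolar cycloaddition of a nitrile oxide to an alkyne; all of them pair a nitrile oxide with a terminal alkyne; for each the path counted is the one that bonds the substituted carbon of the alkyne to the oxygen end of the dipole. Measured from the separated molecules, every barrier here is an electronic energy at ωB97M-V/def2-TZVP//B3LYP-D3(BJ)/def2-SVP in the gas phase. On the card the middle eight tenths of the barriers run from 8.6 kcal/mol to 14.7 kcal/mol, around a median of 11.2 kcal/mol. With each member left out in turn, the median of the others misses its barrier by 2.3 kcal/mol on the mean and comes within two kcal/mol for 50% of them. The estimate for this reaction is 11.3 kcal/mol: the median of the members beside it. For this reaction the calculation gives a barrier of 7.4 kcal/mol. Held against the range that eight in ten of the card's barriers fill, this barrier lies under its lower end. The estimate stands 3.9 kcal/mol too high, which is larger than the 2.3 kcal/mol that the card errs by on the mean. At the saddle point, eight of ten of the card's reactions show C3-C8 at 2.10 Å to 2.21 Å; estimate 2.16 Å, calculation 2.14 Å; eight of ten of the card's reactions show O6-C5 at 2.39 Å to 3.02 Å; estimate 2.68 Å, calculation 2.78 Å.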